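The bonds to make in `[F:7][C:6][F:4].CC(C)(Br)[C:3]#[CH:8]>>CC(C)(Br)[C:3]1=[CH:8][C@:6]1([F:7])[F:4]` are C6-C8 and C6-C3, and nothing has to be broken. As drawn, from left to right, this step is an addition of a singlet carbene to an alkyne (a cyclopropene forms). One molecule is difluorocarbene: C6 has just two neighbours, F7 and F4, and carries no hydrogen. The other molecule is a terminal alkyne with its triple bond between C3 and C8. C8 is the open end of that alkyne and holds one hydrogen. C3 holds a carbon that bears a bromine atom and two methyl groups. The product is a three-membered ring of C6, C3 and C8. C8-C3, the triple bond of the alkyne, is drawn there as a double bond. C6 ends up with four neighbours, two of them fluorine atoms. A solvent model enters by single points alone, on the geometries optimised in the gas phase; every barrier here is an electronic energy at B3LYP-D3(BJ)/def2-SVP; barriers are heights above the separated molecules. For this step the calculation gives a barrier of 6.1 kcal/mol in the gas phase and of 7.6 kcal/mol in a conductor-like polarizable continuum model of acetonitrile: the change of medium shifts the barrier by +1.5 kcal/mol. Across the 101 steps counted in this class, the shifts centre on a median of +1.3 kcal/mol, with eight of ten inside +0.9 kcal/mol to +1.7 kcal/mol; this step, itself counted, lies within that span. If a further step of this class is in question, its barrier in the gas phase plus 1.3 kcal/mol stands for the one in the conductor-like model of acetonitrile, the margin being 0.4 kcal/mol, the span's greatest distance from the median; the margin tells how well the one medium's barrier can stand in for the other's, nothing on the continuum model's accuracy. With this step's own numbers the rule reads 6.1 kcal/mol plus 1.3 kcal/mol, or 7.4 kcal/mol; computed in the conductor-like model of acetonitrile, the barrier is 7.6 kcal/mol; the gap, 0.2 kcal/mol, lies inside the margin; had nothing been added, 1.5 kcal/mol would lie between the two.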